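A: Start from the drawing, `CO[Si](OC)(OC)[C@H:8]([CH:9]=[CH2:6])[O:7][C:4]#[N:1]`. C8 carries four things: the trimethoxysilyl group, a hydrogen, the vinyl group made of C9 and C6, and the oxygen O7 of a cyanate group. O7 is joined to C4, and C4 is triply bonded to the terminal nitrogen N1.

B: And the product?

A: `CO[Si](OC)(OC)/[CH:8]=[CH:9]\[CH2:6][N:1]=[C:4]=[O:7]`. The silyl group still stands on C8, but C8 is now an alkene carbon. C6 has become a methylene group that bears N1, and the atoms N1, C4 and O7 make up an isocyanate group.

B: Then name the changes bond by bond.

A: N1-C6 forms. O7-C8 breaks. C8-C9 rises to a double bond, and C9-C6 drops to a single bond. Within the migrating group, C4-O7 rises to a double bond, while N1-C4 goes from triple to double as drawn.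

B: One bond forms and one bond breaks, with four changes of order around them. What shape does the saddle point take?

A: There the reacting atoms N1, C4, O7, C8, C9 and C6 form a ring of six atoms.

B: How high is the barrier, and how much does the answer depend on the level that is asked?

A: A convention comes in here: what follows is electronic energy at B3LYP-D3(BJ)/def2-SVP in the gas phase wherever nothing else is named, with each barrier counted from the reactant at its lowest located minimum. The saddle point and both minima were optimised there, and every other level is a single point on those structures. At the geometry's own level the calculation finds a 10.2 kcal/mol barrier in electronic energy above the reactant at its lowest located minimum at B3LYP-D3(BJ)/def2-SVP in the gas phase.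

B: And the reaction energy?

A: The same level returns a reaction energy in electronic energy between the separate, relaxed molecules of the two sides at B3LYP-D3(BJ)/def2-SVP in the gas phase that comes to -34.9 kcal/mol.

B: Begin the other levels with the one nearest in name.

A: That single point yields an 8.7 kcal/mol barrier in electronic energy above the reactant at its lowest located minimum at B3LYP-D3(BJ)/6-31G(d)//B3LYP-D3(BJ)/def2-SVP in the gas phase. As for the shift, in electronic energy in the gas phase, the change from B3LYP-D3(BJ)/def2-SVP to B3LYP-D3(BJ)/6-31G(d)//B3LYP-D3(BJ)/def2-SVP lowers the barrier, counted from the reactant at its lowest located minimum, by 1.5 kcal/mol.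

B: Next?

A: A level that shares its basis set with the geometry comes next, with a 16.4 kcal/mol barrier in electronic energy above the reactant at its lowest located minimum at ωB97X-D/def2-SVP//B3LYP-D3(BJ)/def2-SVP in the gas phase. Here, in electronic energy in the gas phase, the change from B3LYP-D3(BJ)/def2-SVP to ωB97X-D/def2-SVP//B3LYP-D3(BJ)/def2-SVP raises the barrier, counted from the reactant at its lowest located minimum, by 6.2 kcal/mol.

B: What does its partner say?

A: Its answer is a 14.4 kcal/mol barrier in electronic energy above the reactant at its lowest located minimum at ωB97X-D/6-311+G(d,p)//B3LYP-D3(BJ)/def2-SVP in the gas phase. For this pair, in electronic energy in the gas phase, the change from B3LYP-D3(BJ)/def2-SVP to ωB97X-D/6-311+G(d,p)//B3LYP-D3(BJ)/def2-SVP raises the barrier, counted from the reactant at its lowest located minimum, by 4.2 kcal/mol.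

B: One level is left.

A: It comes out with a 17.0 kcal/mol barrier in electronic energy above the reactant at its lowest located minimum at M06-2X/def2-TZVP//B3LYP-D3(BJ)/def2-SVP in the gas phase. Against the geometry's own level, in electronic energy in the gas phase, the change from B3LYP-D3(BJ)/def2-SVP to M06-2X/def2-TZVP//B3LYP-D3(BJ)/def2-SVP raises the barrier, counted from the reactant at its lowest located minimum, by 6.8 kcal/mol.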